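Begin with the rings: you have a piperidine ring and a pair of benzene rings, and only chains join them. Here is the molecule: `[CH2:7]1[CH2:2][C:4]([SH:5])([CH2:3][CH2:1][N:8]1Cc1ccccc1)[C:6](C[C@@H](C(=O)O)Cc1ccc(Br)cc1)=O`. N8 carries a benzyl group, and that brings in the plain benzene ring through a methylene link. Across the ring from N8 sits C4, which bonds to C2, C3, the thiol sulfur S5 and the ketone carbon C6. From C6 a chain runs through a methylene to a stereocentre that holds a carboxylic acid and a benzyl group, and this second benzene ring has bromine opposite its link. On the piperidine ring, C1 and C7 flank N8, C2 and C3 flank C4, and all of these are methylene groups.

No bond forms or breaks: this is a piperidine ring passing out of its chair. The folding part is C3-C1-N8-C7-C2-C4, and the benzyl group on N8 and the substituents on C4 hang from it. Both geometries and energies were obtained with a neural network potential named OrbMol v2.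

The drawing leaves you several questions. Which group stands where on C4? The chair is the one in which C6 on C4 is equatorial and S5 on C4 is axial. Is that chair the best one the ring has, then? A chair with an axial group need not be the lower of the ring's two chairs. What does the ring fold into? The ring sets out as a chair and finishes as a boat-like form. How deep is the pucker along the way? The total pucker of the ring is 0.51 Å in the chair, 0.51 Å at the transition state and 0.74 Å in the boat-like form. And what becomes of the bonds around N8? At the transition state the angle sum at N8 comes to 349°; it is about 345° in the chair and about 345° in the boat-like form.

The potential stands in for ωB97M-V with def2-TZVPD. Now, how high is the pass?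

Energies are gas-phase electronic energy, measured from the starting minimum. The path crosses a saddle point 7.5 kcal/mol above the start. The path was traced from a single starting conformer. The end lies 1.2 kcal/mol above the start. That leaves a barrier of 6.3 kcal/mol for the way back. The step ends short of the other chair, which was left out.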